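`C[C:4](/[CH:3]=[C:7](/c1cc(F)cc(F)c1)[CH:8]=[CH2:1])=[C:5]=O`

Notes to self on this one. Start with what sits where in the drawing. C4 carries a methyl group and is double-bonded to C5, the ketene carbon that holds the oxygen. C3 carries only a hydrogen and links C4 to C7. C7 carries the phenyl ring with its two fluorine atoms, and its other neighbour is C8, which is double-bonded to the terminal methylene C1. The open chain therefore has C5 at one end and C1 at the other, with the methyl group next to C5 and the aryl ring in the middle of the chain. The reaction as drawn: `C[C:4](/[CH:3]=[C:7](/c1cc(F)cc(F)c1)[CH:8]=[CH2:1])=[C:5]=O>>C[C:4]1=[CH:3][C:7](c2cc(F)cc(F)c2)=[CH:8][CH2:1][C:5]1=O`. The step drawn here, read from left to right, is a six-electron ring closure of a dienylketene to a cyclohexa-2,4-dienone.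

Bookkeeping from the drawing. C5-C1 forms and closes the ring. Going round it on the right-hand side: C5, C4, C3, C7, C8, C1, back to C5. The ring in the product has six members. C4-C3 rises to a double bond. C7-C8 rises to a double bond. C5-C4 drops to a single bond. C3-C7 drops to a single bond. C8-C1 drops to a single bond. The carbon-oxygen bond is drawn double on both sides, the methyl group stays on C4, and the aryl ring stays on C7.

Conventions, for when I come back to this. Bond orders are Wiberg bond orders in the IAO basis and charges are IAO charges. What follows is electronic energy at B3LYP-D3(BJ)/def2-SVP in the gas phase wherever nothing else is named, with each barrier counted from the minimum at the reactant end of the path. The path has a single stage.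

How high is the barrier of this closure? The ring closure faces a barrier in electronic energy above the minimum at the reactant end of the path at B3LYP-D3(BJ)/def2-SVP in the gas phase that comes to 6.4 kcal/mol. Right beside it goes a barrier in electronic energy above the minimum at the reactant end of the path at ωB97M-V/def2-TZVP//B3LYP-D3(BJ)/def2-SVP in the gas phase that comes to 10.1 kcal/mol.

Where does the transition state lie? The transition state comes at 38% of the stretch of the path in which the bonds change. And how far has the bond change come at the transition state? Judged by how far the bond change has come at the transition state, 25% (under 40% early, over 60% late), the transition state is early; the per cent of the stretch says where it lies on the way, which is another measure.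

The atoms to look at here are C5 and C1, the two chain ends: at 38% of the stretch of the path in which the bonds change the electronic energy at B3LYP-D3(BJ)/def2-SVP in the gas phase is 6.4 kcal/mol above the minimum at the reactant end of the path, with C5-C1 at 2.23 Å (bond order 0.26). Where along the stretch is C5-C1 half changed? C5-C1 is half changed at 55% of the stretch of the path in which the bonds change. Then C5 and C1 once more: at 74% of the stretch of the path in which the bonds change the electronic energy at B3LYP-D3(BJ)/def2-SVP in the gas phase is 8.1 kcal/mol below the minimum at the reactant end of the path, with C5-C1 at 1.85 Å (bond order 0.75).

At 74% of that stretch the path is not yet at its end: the energy there lies 24.7 kcal/mol above the minimum at the product end of the path. The ring closure has a -32.8 kcal/mol reaction energy in electronic energy between the minima at the two ends of the path at B3LYP-D3(BJ)/def2-SVP in the gas phase.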